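The forecaster saw the two structures, the bonds that change, the level, the medium and the question, and that was all. What it lacked was every number of the calculation: it had a drawing to reason from and nothing to check the drawing against. The drawing is this: `CC(C)CC[CH:8]=[O+:9][BH3-:5]>>CC(C)CC[CH2:8][O:9][BH2:5]`. As drawn, from left to right, this step is a hydride shift from boron to carbon in the Lewis adduct of a borane and a carbonyl compound.

What can be read from it with certainty? On the left, O9 is bonded to B5 and doubly bonded to C8, with a formal positive charge on O9 and a formal negative charge on B5. B5 carries H5 and two further hydrogens. C8 carries one hydrogen and a branched alkyl chain, and that chain is drawn alike on both sides. On the right, the former H5 is bonded to C8: the new H5-C8 bond has formed, B5-H5 is lost, C8-O9 drops to a single bond, and the formal charges are gone. B5 stays bonded to O9 and keeps two hydrogens.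

That much is drawing. Everything beyond it has to be inferred, and a sceptic asks what the inference rests on. The forecaster reasoned that boron bound at the oxygen would make C8 strongly electrophilic. It reasoned that the boron-hydrogen bonds of an anionic boron should be hydridic and weak. The forecaster judged that the alkyl chain on C8 would hardly matter. The forecaster assumed that H5 would stay inside the complex, with no charge separation to pay for. To the forecaster, a weak boron-hydrogen bond and a carbon-oxygen pi bond would be traded for a strong carbon-hydrogen bond and a strong boron-oxygen bond. The forecaster concluded that the step should be strongly downhill, and that it should pass through an early transition state. There the boron-hydrogen bond was expected to have only begun to lengthen, and the new carbon-hydrogen bond was expected to be still long. The forecaster expected a low barrier counted from the complex. It also guessed a length for each of the two bonds at the transition state.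

Four things now have to be known: the height of the barrier, the two lengths, and how far the bonds have come at the top. Start with the energy, and with what an energy here means. Unless something else is named, an energy here is a free energy (low modes after Grimme, 1 M) at ωB97M-V/def2-TZVP on geometries from B3LYP-D3(BJ)/def2-SVP in the gas phase, and a barrier is counted from the reactant at its lowest located minimum. What lies between the two ends of the step? The whole step comes with a reaction energy in free energy (low modes after Grimme, 1 M) between the separate, relaxed molecules of the two sides at ωB97M-V/def2-TZVP//B3LYP-D3(BJ)/def2-SVP in the gas phase that comes to -34.6 kcal/mol. The climb is the thing in question. How high is it? The calculation gives a barrier in free energy (low modes after Grimme, 1 M) above the reactant at its lowest located minimum at ωB97M-V/def2-TZVP//B3LYP-D3(BJ)/def2-SVP in the gas phase that comes to 13.3 kcal/mol. The blind forecast of 8.0 kcal/mol for the barrier in free energy (low modes after Grimme, 1 M) above the reactant at its lowest located minimum at ωB97M-V/def2-TZVP//B3LYP-D3(BJ)/def2-SVP in the gas phase was 5.3 kcal/mol too low.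

Next comes the geometry at the top of that climb. What has to be known for the forming bond is a yardstick as well as a value. The yardstick is H5-C8 at 1.10 Å at the product end of the path, and the optimised structure has H5-C8 at 2.10 Å at the transition state. The forecast of 1.50 Å for H5-C8 was 0.60 Å too short.

The breaking bond needs the same two values. Its starting point is B5-H5 at 1.22 Å at the reactant end of the path, and the computed saddle point has B5-H5 at 1.24 Å at the transition state. The forecast of 1.33 Å for B5-H5 was 0.09 Å too long, which counts as a hit.

Are lengths enough? A distance says where an atom stands, and it leaves open how much bond is there. The bond orders are of Wiberg's kind, in the IAO basis and the charges are IAO charges, at B3LYP-D3(BJ)/def2-SVP. In these terms the two bonds drawn as changing come to a bond order of 0.06 for H5-C8 at the transition state and a bond order of 0.88 for B5-H5. The two bonds at O9 stand at a bond order of 1.53 for C8-O9 and a bond order of 0.55 for B5-O9.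

Does the change along the path come in one go or in parts? Along the path the bonds change in one stage. How far have the two bonds come by the top? H5-C8 has covered 3% of the way to its product bond order at the transition state, and B5-H5 has covered 9% of the way to its product bond order. On average the two forming and breaking bonds stand at 6% of their change in bond order. The blind forecast that the transition state would be early holds: this is an early transition state.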